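Which bonds change when this diazo compound meets this cyclopropene, and what barrier does the step have?

Let us start from the drawing: `CN(C)C(=O)[CH:4]=[N+:5]=[N-:8].C[C:7]1=[CH:6]C1>>CN(C)C(=O)[C@@H:4]1[N:5]=[N:8][C@:7]2(C)C[C@H:6]12`. As drawn, from left to right, this step is a 1,3-dipolar cycloaddition of a diazo compound to an alkene.

Look first at the groups on the reacting atoms. The diazo compound has a chain of three atoms: C4, N5 and N8. C4 carries one hydrogen and a dimethylamide group, attached through its carbonyl carbon. N5, in the middle of the chain, carries a formal positive charge. N8, at the end, carries a formal negative charge and no substituent. The partner is a three-membered carbon ring with a double bond between C6 and C7. C7 carries a methyl group, C6 carries one hydrogen, and the third ring atom is a methylene carbon joined to both.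

Now match the ends of the two molecules. Two bonds form: C4-C6 is a new bond, and N8-C7 is a new bond. So the carbon end of the chain joins the ring carbon with the hydrogen, and the nitrogen end joins the ring carbon with the methyl group. C4-N5, drawn double in the diazo compound, drops to a single bond. C6-C7 drops to a single bond as well. Between N5 and N8 the drawing shows a double bond on both sides of the arrow.

The product has a new ring of C4, N5, N8, C7 and C6, fused to the three-membered ring through C6-C7. It carries no formal charges, and C4, C6 and C7 are drawn as stereocentres.

Geometries from B3LYP-D3(BJ)/def2-SVP; on them electronic energies in the gas phase, barriers from the separated molecules. -1.5 kcal/mol: by so much this step's barrier moves from M06-2X/def2-TZVP, 17.5 kcal/mol, to ωB97M-V/def2-TZVP, 16.0 kcal/mol. Its class, 633 steps computed alike, has a median of -1.5 kcal/mol for that change, with eight of ten from -2.0 kcal/mol to -0.9 kcal/mol: this step lies inside that span. The barrier at M06-2X/def2-TZVP with the class's median added came within 0.6 kcal/mol of the barrier at ωB97M-V/def2-TZVP in eight of ten or more of these steps: allow for as much on a next step of the class. On this step itself 17.5 kcal/mol with the median added gives 16.0 kcal/mol, 0.0 kcal/mol from the 16.0 kcal/mol at ωB97M-V/def2-TZVP: within that allowance.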